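`C/[N:4]=[N+:1](\C)[N-:7]C(=O)C(F)(F)F.Br[C:8]#[CH:2]>>C[N:4]1[N:1](C)[N:7](C(=O)C(F)(F)F)[CH:2]=[C:8]1Br` and `C/[N:4]=[N+:1](\C)[N-:7]c1ccc(F)cc1.Br[C:8]#[CH:2]>>C[N:4]1[N:1](C)[N:7](c2ccc(F)cc2)[CH:2]=[C:8]1Br`.

The two reactions drawn here belong to one class: read from left to right, each is a 1,3-dipolar cycloaddition of an azimine to an alkyne.

What stays the same in both reactions: the alkyne, the azimine skeleton and the bond changes. The alkyne is bromoacetylene, with bromine on C8 and hydrogen on C2. The azimine is a chain of three nitrogens, N4, N1 and N7, with N1 in the middle. N4 carries a methyl group and is drawn double-bonded to N1. N1 carries a second methyl group and the formal plus charge, and N7 carries the formal minus charge.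

Two bonds form: N4-C8 and N7-C2. So N4 ends up on the bromine-bearing carbon and N7 on the hydrogen-bearing one. No bond breaks as drawn. N4-N1 drops to a single bond, and C8-C2 goes from a triple bond to a double bond.

The one group that is changed is the substituent on N7. N7 gains a bond, so this group sits directly on a reacting atom. In the trifluoroacetyl member, N7 is bonded to the carbonyl carbon of the trifluoroacetyl group, and that carbon also carries a trifluoromethyl group. In the 4-fluorophenyl member, N7 is bonded to a benzene ring with fluorine para to the nitrogen.

Each product is a neutral five-membered ring of three nitrogens and two carbons. C8 keeps its bromine, and N7 keeps its group.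

Electronic energy and the gas phase apply to every barrier here; for either member a barrier is the height above the separated molecules; no lower barrier is named where the two lie within 1.0 kcal/mol; each structure is the one optimised at B3LYP-D3(BJ)/def2-SVP, whatever the level of its energy.

The barriers at B3LYP-D3(BJ)/def2-SVP are 5.9 kcal/mol for the trifluoroacetyl member and 11.4 kcal/mol for the 4-fluorophenyl member; the trifluoroacetyl member's is the lower by 5.5 kcal/mol.

The trifluoroacetyl member comes to a barrier of 11.9 kcal/mol at ωB97M-V/def2-TZVP, the 4-fluorophenyl member to one of 15.3 kcal/mol; the trifluoroacetyl member's is the lower by 3.4 kcal/mol.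

Set against B3LYP-D3(BJ)/def2-SVP, ωB97M-V/def2-TZVP moves the trifluoroacetyl member's barrier by +6.0 kcal/mol and the 4-fluorophenyl member's by +3.9 kcal/mol; the gap, the 4-fluorophenyl member's barrier less the trifluoroacetyl member's, goes from +5.5 kcal/mol to +3.4 kcal/mol: a move of 2.1 kcal/mol.

For the 354 pairs counted in this class, which 297 reactions make up, by size, the median move is 6.0 kcal/mol for a barrier and 0.5 kcal/mol for a gap, and eight gaps of ten move by 1.6 kcal/mol or less; the order that is called at B3LYP-D3(BJ)/def2-SVP, in 213 pairs, stands at ωB97M-V/def2-TZVP in 187, is turned round in 1 and is too close to call in 25; the class's count takes in this pair too.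

With a further pair of the class in view, the gap at B3LYP-D3(BJ)/def2-SVP stands for the gap at ωB97M-V/def2-TZVP, give or take 1.6 kcal/mol in eight cases of ten; against a gap's 0.5 kcal/mol, a barrier's own median move is 6.0 kcal/mol: twice as much or more; these numbers are on the change of level alone, not on how true either level is.

This pair's gap moves by 2.1 kcal/mol, beyond the allowance of 1.6 kcal/mol; and the order stands: the lower barrier is the trifluoroacetyl member's at B3LYP-D3(BJ)/def2-SVP and at ωB97M-V/def2-TZVP.

How often such an estimate holds was counted on some computed cases of the class; for further cases it may hold less often.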